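The bonds that have to be made and broken are named by the atom labels of the reaction as drawn: `C[C:5]1=[C:6](c2ccncc2)[N:2](C)[C:7](=[O:4])[C:3]1=O>>C[C:5](/[C:6](c1ccncc1)=[N:2]/C)=[C:3]=O.[C-:7]#[O+:4]`. As drawn, from left to right, this step is a loss of carbon monoxide from a pyrrole-2,3-dione to an imidoylketene. The reactant `C[C:5]1=[C:6](c2ccncc2)[N:2](C)[C:7](=[O:4])[C:3]1=O` is built on a five-membered ring of N2, C7, C3, C5 and C6. N2 is the ring nitrogen; it bears a methyl group and is joined to C6 and C7. C7 is a ring carbonyl carbon, doubly bonded to O4 and joined to N2 and C3. C3 is the other ring carbonyl carbon; it carries an oxygen of its own and is joined to C7 and C5. The two carbonyl groups therefore stand on neighbouring ring atoms. C5 and C6 share the ring double bond. C5 bears a methyl group. C6 bears a pyridine ring, attached through the carbon opposite the pyridine nitrogen.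

Two bonds break, N2-C7 and C7-C3, and both belong to C7. No bond forms between atoms that are apart in the reactant. The other changes are changes of bond order. C7-O4 rises to a triple bond, and these two atoms become carbon monoxide, `[C-:7]#[O+:4]`, drawn with a formal negative charge on C7 and a formal positive charge on O4. N2-C6 rises to a double bond, C5-C6 drops to a single bond, and C3-C5 rises to a double bond. The organic product `C/[N:2]=[C:6](/[C:5](C)=[C:3]=O)c1ccncc1` is an open chain with no five-membered ring: N2, still bearing its methyl group, is now an imine nitrogen, and C3 is a ketene carbon with two double bonds, one to C5 and one to its oxygen.

Both barriers count from the reactant at its lowest located minimum, at B3LYP-D3(BJ)/def2-SVP, with geometries and harmonic frequencies of that level, as an ideal gas at 298.15 K and 1 atm; in this class one molecule passes through the saddle point. The Gibbs free energy of activation is the electronic barrier plus the changes in zero-point energy and thermal enthalpy, plus the entropy term, which is minus the temperature times the change in entropy. A correction of -5.2 kcal/mol leads from 50.0 kcal/mol in electronic energy to 44.8 kcal/mol in free energy. One molecule keeps its translation and nearly all its rotation: the entropy term alone comes to -2.5 kcal/mol. 176 reactions of the class are counted: their median correction is -4.8 kcal/mol, and four of five run from -5.5 kcal/mol to -4.2 kcal/mol; here it lies inside that range. Among these reactions a correction of -4.8 kcal/mol brought the electronic barrier to the one in free energy, within a margin of 0.7 kcal/mol, in at least four cases in five. For this reaction the median correction gives 45.2 kcal/mol, the computed barrier 44.8 kcal/mol: a gap of 0.4 kcal/mol, inside the margin.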